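`C[N:5]=[N+:1]=[N-:2].C=[C:9]=[C:6]=N`

Start with the bonds, because you can read them straight off the two partners. C9-N2 forms and N5-C6 forms. That is the whole list of new bonds, and no bond is broken outright. The partners are `CN=[N+]=[N-]` and `C=C=C=N`, and with the labels written in, the step is `C[N:5]=[N+:1]=[N-:2].C=[C:9]=[C:6]=N>>[H]/N=[C:6]1/[C:9](=C)[N:2]=[N:1][N:5]1C`. Where do the labelled atoms sit? N5 carries the methyl group, N1 stands in the middle of the three nitrogens, and N2 is the terminal one. In the other partner C6 bears the nitrogen end, and C9 stands between C6 and the methylene end. What shape do the reacting atoms take at the saddle point? They form a ring of five atoms: N5, N1, N2, C9 and C6. The product is `[H]/N=C1/C(=C)N=NN1C`.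

Now you need a convention for the energies: unless something else is named, an energy here is an electronic energy at B3LYP-D3(BJ)/def2-SVP in the gas phase, and a barrier is counted from the separated molecules. The saddle point and the minima on both sides were optimised at B3LYP-D3(BJ)/def2-SVP, and each of the other levels is a single point on those structures. So here are your questions. How much does the barrier move when the dispersion term is taken out? How much does it move when you go over to ωB97M-V/def2-TZVP?

Take the shifts before the barriers themselves. On the dispersion term the calculation says that at B3LYP-D3(BJ)/def2-SVP, in electronic energy, the D3(BJ) dispersion term lowers the barrier, counted from the separated molecules, by 4.7 kcal/mol. For the change of level it says that, set against B3LYP-D3(BJ)/def2-SVP, ωB97M-V/def2-TZVP//B3LYP-D3(BJ)/def2-SVP raises the barrier, counted from the separated molecules, by 6.0 kcal/mol, both in electronic energy in the gas phase.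

And how high is the barrier at each level? The calculation gives the answer in one line: keeping the structures of the saddle point and of the minima on both sides as B3LYP-D3(BJ)/def2-SVP gave them, the barrier in electronic energy above the separated molecules in the gas phase is 15.3 kcal/mol at B3LYP-D3(BJ)/def2-SVP, 19.9 kcal/mol at B3LYP/def2-SVP and 21.3 kcal/mol at ωB97M-V/def2-TZVP.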